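`O=Cc1ccc([C:8]#[N+:4][S-:1])cc1.CO[CH:7]=[CH2:5]`

Notes to self, ring closure with a sulfur end.

Who sits where. C8 carries a benzene ring, and that ring has a formyl group para to C8. The other bond at C8 goes to N4, and it is drawn as a triple bond. N4 bears a formal plus charge and is bonded to S1, a terminal sulfur with a formal minus charge, so this partner is a three-atom chain with no hydrogen on any of its three atoms. The other partner is an alkene. C7 carries one hydrogen and a methoxy group, bonded through its oxygen, and C5 is the methylene end with its two hydrogens. The whole step as drawn: `O=Cc1ccc([C:8]#[N+:4][S-:1])cc1.CO[CH:7]=[CH2:5]>>CO[C@@H:7]1[S:1][N:4]=[C:8](c2ccc(C=O)cc2)[CH2:5]1`.

Now for the ends. The chain ends in C8 and S1, and the alkene ends in C5 and C7. In the product C8 is bonded to C5 and S1 is bonded to C7, so the methoxy-bearing carbon ends up on sulfur and the methylene carbon ends up on the carbon with the aryl ring. Two bonds form, and the two partners become one ring. The product is a five-membered ring of sulfur, nitrogen and three carbons. It has no formal charges, and its nitrogen-sulfur bond is drawn single, as in the chain. C7 is a stereocentre in the product, with its hydrogen, the methoxy oxygen, S1 and C5 around it. The formyl and methoxy groups stay untouched across the arrow.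

How high is the barrier to this ring closure?

No structure was relaxed in a solvent: each number there rests on single points at the gas-phase geometries and is set against the gas phase; energies are electronic, at B3LYP-D3(BJ)/def2-SVP, the barrier counted from the complex of the two partners; 0.5 kcal/mol or less counts as about the same. For this ring closure the calculation finds a barrier of 11.1 kcal/mol in the gas phase. In the conductor-like model acetonitrile lowers the barrier by 0.8 kcal/mol and toluene lowers it by 0.4 kcal/mol: the second counts as about the same as in the gas phase. In SMD acetonitrile lowers the barrier by 0.8 kcal/mol and toluene lowers it by 0.3 kcal/mol: the second counts as about the same as in the gas phase. Which of the two continuum models is used, the conductor-like one or SMD, moves the barrier by no more than 0.5 kcal/mol for either solvent. Charges are IAO charges. The labelled atoms are S1, the terminal sulfur; N4, the nitrogen bonded to it; C8, the carbon bearing the aryl ring; C7, the methoxy-bearing alkene carbon; and C5, the methylene carbon: C8-C5 and S1-C7 are the new bonds, C5-C7 drops to a single bond, and C8-N4 is triple in the chain and double in the product as drawn. The labelled atoms bear about as much charge, whatever its sign, at the transition state as at the reactant end of the path. Take 100 steps computed alike whose labelled atoms bear about as much charge, signs aside, at the transition state: acetonitrile in the conductor-like model lowers the barrier in 48 of them, leaves it about the same in 35 and raises it in 17; this step is among the 48 with the lower barrier; in SMD acetonitrile lowers this step's barrier.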